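Start with the ring of atoms in which the bonds change, and read it off the reaction in front of you: `CO[B:6](OC)[CH2:4][CH:2]=[CH2:3].c1coc([CH:9]=[O:1])n1>>CO[B:6](OC)[O:1][C@@H:9](c1ncco1)[CH2:3][CH:2]=[CH2:4]`. Which atoms belong to it? On the left you have boron B6, which carries two methoxy groups and the methylene carbon C4. C4 is joined to C2, and C2 is double-bonded to the terminal carbon C3, so boron bears a three-carbon chain with a double bond at its far end. The other molecule is an aldehyde: C9 carries the oxygen O1 by a double bond, one hydrogen, and an oxazole ring of five atoms, attached at the carbon between that ring's oxygen and nitrogen.

Now look at the right-hand side. What has happened at boron? B6 holds three oxygens, O1 among them, and C4 has gone from it. What has happened at C9? It holds C3, the far end of the chain, and it is drawn as a stereocentre. C3 is now a methylene between C9 and C2, and C4 is the terminal carbon of a double bond. So C3-C9 forms, B6-O1 forms and C4-B6 breaks. You also see C2-C4 rise to a double bond, and C3-C2 and O1-C9 drop to single bonds.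

Now walk the ring: from B6 to C4, on to C2 and C3, across to C9, to O1 and back to B6. That makes six atoms, and in the calculation they form a boat at the transition state. How high is the pass over that boat?

No structure was relaxed in a solvent: each number there rests on single points at the gas-phase geometries and is set against the gas phase; energies are electronic, at B3LYP-D3(BJ)/def2-SVP, the barrier counted from the complex of the two partners; 0.5 kcal/mol or less counts as about the same. The calculation gives the step a barrier of 10.8 kcal/mol in the gas phase. That step carries all six bond changes, and the oxazole ring and the methoxy groups on B6 stand outside them. With the conductor-like model, acetonitrile raises the barrier by 0.3 kcal/mol; toluene raises it by 0.2 kcal/mol: both count as about the same as in the gas phase. With SMD, acetonitrile raises the barrier by 0.7 kcal/mol; toluene raises it by 0.4 kcal/mol: the second counts as about the same as in the gas phase. For each solvent the two continuum models, the conductor-like one and SMD, give barriers within 0.5 kcal/mol of each other. Charges are IAO charges. The labelled atoms are the boron B6, the three chain carbons C4, C2 and C3, the carbonyl carbon C9 and the carbonyl oxygen O1: C3-C9 and B6-O1 form, C4-B6 breaks, C2-C4 rises to a double bond, and C3-C2 and O1-C9 drop to single bonds. At the transition state the labelled atoms bear 0.23 e less charge, signs aside, than at the reactant end of the path. Take 100 steps computed alike whose labelled atoms bear over 0.10 e less charge, signs aside, at the transition state: acetonitrile in the conductor-like model lowers the barrier in 31 of them, leaves it about the same in 35 and raises it in 34; this step is among the 35 with about the same barrier; in SMD acetonitrile raises this step's barrier.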